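On seeing `C/[N:6]=[N+:2](\C)[N-:4]C(=O)C(F)F.CO[C:7]#[CH:9]>>CO[C:7]1=[CH:9][N:4](C(=O)C(F)F)[N:2](C)[N:6]1C`, the forecaster thought first of the methoxy group on the alkyne. As drawn, from left to right, this step is a 1,3-dipolar cycloaddition of an azimine to an alkyne. Partner A is `C/[N:6]=[N+:2](\C)[N-:4]C(=O)C(F)F`, which bears N2, N4 and N6, and partner B is `[CH:9]#[C:7]OC`, which bears C7 and C9. N4 carries the difluoroacetyl group and the negative formal charge, N2 carries the positive formal charge and a methyl group, and N6 carries the other methyl group. On partner B the methoxy group stands on C7, and C9 is the terminal carbon with its hydrogen. Two new bonds must form, N6-C7 and N4-C9, while N6-N2 drops to a single bond and the C7-C9 triple bond drops to a double bond. The product holds a ring of five atoms: N2, N4, N6, C7 and C9.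

What could be said before any calculation? The forecaster reasoned that the methoxy group should make the alkyne electron rich and strongly polarized. It reasoned that positive charge would be stabilized at C7. The acyl group was thought to pull electron density away from N4. The forecaster judged N6 to be the more electrophilic end of the azimine. It thought that pairing N6 with C7 and N4 with C9 would line up the strongest sites only indirectly. Neither bond should then run far ahead of the other. The forecaster expected N6-C7 to be somewhat shorter than N4-C9, since the methoxy group should stabilize the charge developing on C7. The forecaster reasoned that an electron-poor azimine and an electron-rich alkyne would ease the barrier, and that the less favourable pairing of ends and the bending of the alkyne would add to it. The forecaster pictured the ring still open and the triple bond only slightly bent, and it expected a transition state central between reactants and product.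

Is there one saddle point joining the two ends? The calculation finds a single imaginary frequency of 360i cm-1, and the path runs in one stage. What does the motion in that mode consist of? Of the stretching of the two forming bonds in the imaginary mode, N6-C7 makes up 53%, and of the stretching of the two forming bonds in the imaginary mode, N4-C9 makes up 47%.

How long are the new bonds at that point? The optimised structure has N6-C7 measuring 2.08 Å at the transition state. The forecast of 2.12 Å for N6-C7 is 0.04 Å longer than the calculated value and counts as a hit. Across the open ring, the structure also has N4-C9 measuring 2.27 Å. The forecast of 2.30 Å for N4-C9 is 0.03 Å longer than the calculated value and counts as a hit. Against these stand the finished bonds, N6-C7 measuring 1.39 Å at the product end of the path and N4-C9 measuring 1.43 Å.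

Distances alone leave a question open: how much bond is present at them? Bond orders are Wiberg bond orders in the IAO basis and charges are IAO charges, at B3LYP-D3(BJ)/def2-SVP. The new bonds appear as N6-C7 with a bond order of 0.34 at the transition state and N4-C9 with a bond order of 0.26. Inside the two partners the calculation has N6-N2 with a bond order of 1.34, C7-C9 with a bond order of 2.39 and N2-N4 with a bond order of 1.25. How far has each new bond travelled? N6-C7 has covered 30% of the way to its product bond order, and N4-C9 has covered 26% of the way to its product bond order. At the transition state, N6-C7 and N4-C9 are about equally far along. For the pair, the two forming bonds have made 28% of their change in bond order on average at the transition state. Where does that place the saddle point on the path? The blind forecast that the transition state would be central does not hold: the transition state is early.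

What remains to be known is the energy. Energies are given in electronic energy at ωB97M-V/def2-TZVP//B3LYP-D3(BJ)/def2-SVP in the gas phase, unless something else is named, and a barrier is counted from the complex of the two partners. Between the two ends of the path lies a -61.5 kcal/mol reaction energy in electronic energy between the minima at the two ends of the path at ωB97M-V/def2-TZVP//B3LYP-D3(BJ)/def2-SVP in the gas phase. What does it cost to deform each partner into its shape at the saddle point? The electronic distortion energy of partner B at B3LYP-D3(BJ)/def2-SVP in the gas phase, 10.1 kcal/mol, is larger than that of partner A, 8.9 kcal/mol. How do those costs meet the attraction between the partners? The 8.9 kcal/mol of electronic energy to distort partner A, the 10.1 kcal/mol of electronic energy to distort partner B and the electronic interaction energy of -14.5 kcal/mol between them add up to the barrier of 4.5 kcal/mol in electronic energy above the separated molecules at B3LYP-D3(BJ)/def2-SVP in the gas phase.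

How much does the height of the barrier depend on the method? One answer is a barrier in electronic energy above the complex of the two partners at PBE0-D3(BJ)/def2-TZVP//B3LYP-D3(BJ)/def2-SVP in the gas phase that comes to 12.5 kcal/mol. A further answer is a barrier in electronic energy above the complex of the two partners at ωB97X-D/6-311+G(d,p)//B3LYP-D3(BJ)/def2-SVP in the gas phase that comes to 16.3 kcal/mol. The reference figure for this step is a barrier in electronic energy above the complex of the two partners at ωB97M-V/def2-TZVP//B3LYP-D3(BJ)/def2-SVP in the gas phase that comes to 15.3 kcal/mol. The blind forecast of 21.0 kcal/mol for the barrier in electronic energy above the complex of the two partners at ωB97M-V/def2-TZVP//B3LYP-D3(BJ)/def2-SVP in the gas phase lies 5.7 kcal/mol over the calculated value.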